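`CC(C)C[C@@H]1C[C@@H:2]2[CH:5]=[N:9][C@H:8]1[N:7]=[N:4]2`

You have two bonds to watch in this reaction, C2-N4 and N7-C8: `CC(C)C[C@@H]1C[C@@H:2]2[CH:5]=[N:9][C@H:8]1[N:7]=[N:4]2>>CC(C)C[C@@H]1C[CH:2]=[CH:5][N:9]=[CH:8]1.[N:4]#[N:7]`. As drawn, from left to right, this step is a retro-Diels-Alder loss of dinitrogen from the bicyclic adduct of an azine and an alkene.

What stands on the left? It is one molecule, a bicycle with two bridgehead carbons joined by three bridges of two atoms each. Which carbons are the bridgeheads? They are C2 and C8, and each carries one hydrogen. One bridge is the nitrogen pair, with N4 on C2, N7 on C8, and a double bond between N4 and N7. A second bridge runs from C2 through C5 to N9 and on to C8, with a double bond between C5 and N9 and one hydrogen on C5. The third bridge is a methylene on C2 and, bonded to C8, a carbon bearing an isobutyl group. N4, N7 and N9 carry no hydrogen.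

What stands on the right? There are two molecules: dinitrogen and a six-membered ring holding one nitrogen atom. C2-N4 and N7-C8 are gone. What is new? The right side has no new pair of bonded atoms. C2-C5 rises to a double bond, C5-N9 drops to a single bond, C8-N9 rises to a double bond, and N4-N7 is a triple bond in dinitrogen.

The geometries come from B3LYP-D3(BJ)/def2-SVP and stay the same at both levels; each reaction energy is taken between the separate, relaxed molecules of the two sides; electronic energies in the gas phase are used throughout. This step's reaction energy is -29.6 kcal/mol at B3LYP-D3(BJ)/def2-SVP and -35.4 kcal/mol at B3LYP-D3(BJ)/def2-TZVP, a shift of -5.8 kcal/mol. For this class (538 counted steps), the shift has its median at -5.9 kcal/mol; -6.4 kcal/mol to -5.3 kcal/mol holds eight of ten; this step, one of those counted, lies inside that span. For a further step of this class, the class's rule gives that step's reaction energy at B3LYP-D3(BJ)/def2-TZVP as the one at B3LYP-D3(BJ)/def2-SVP less 5.9 kcal/mol, allowing 0.6 kcal/mol, that span's farthest reach from its median; it is the shift's spread that the margin measures: how near either level comes to the true value is another matter. This step by the rule: -29.6 kcal/mol less 5.9 kcal/mol comes to -35.5 kcal/mol; the calculation at B3LYP-D3(BJ)/def2-TZVP has -35.4 kcal/mol, a gap of 0.1 kcal/mol, inside the margin.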